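Both paths start from the same two molecules. One is `C[C:2](C)=[N+:4]=[N-:8]`, in which C2 carries two methyl groups and is joined to N4, and N4 is joined to the terminal N8. The other is `CN(C)C(=O)C[C:1]#[CH:5]`, whose triple bond runs between C1 and C5. C1 carries the methylene group that leads to the dimethylamide group, and C5 carries a hydrogen. The chain C2, N4, N8 has two ends and the triple bond has two carbons, and that gives two ways to close a ring.

The first way to draw it is the substituted carbon at nitrogen path: `C[C:2](C)=[N+:4]=[N-:8].CN(C)C(=O)C[C:1]#[CH:5]>>CN(C)C(=O)C[C:1]1=[CH:5][C:2](C)(C)[N:4]=[N:8]1`. C2-C5 forms and N8-C1 forms, and the carbon with the side chain ends up bonded to nitrogen. The other way is the substituted carbon at carbon path: `C[C:2](C)=[N+:4]=[N-:8].CN(C)C(=O)C[C:1]#[CH:5]>>CN(C)C(=O)C[C:1]1=[CH:5][N:8]=[N:4][C:2]1(C)C`. Here C2-C1 forms and N8-C5 forms, and the carbon with the side chain ends up bonded to C2, the ring carbon with the two methyl groups. Each product is a five-membered ring of C1, C5, C2, N4 and N8. In each, C2-N4 drops to a single bond and C1-C5 drops to a double bond. The two rings hold the same atoms, and they differ in the way these are linked.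

That leaves several questions open. How far has each new bond come at each transition state? How high is each barrier? Do the two products differ in energy? What, if anything, sets the two transition states apart?

The new bonds come up for inspection through their bond orders, and the bond orders are of Wiberg's kind, in the IAO basis, at B3LYP-D3(BJ)/def2-SVP. On either path the reacting atoms form a ring of five atoms at the transition state. Take the substituted carbon at nitrogen path: C2-C5 stands at 28% of its change in bond order at the transition state of the substituted carbon at nitrogen path, and N8-C1 stands at 20% of its change in bond order.

Now the same two questions for the rival pair of bonds. In the calculation, C2-C1 stands at 28% of its change in bond order at the transition state of the substituted carbon at carbon path, and N8-C5 stands at 24% of its change in bond order.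

Next come the heights of the two paths. Unless the sentence names something else, read every energy as electronic energy at ωB97M-V/def2-TZVP on geometries from B3LYP-D3(BJ)/def2-SVP in the gas phase and every barrier as measured from the separated molecules. For the two transition states, the barrier in electronic energy above the separated molecules at ωB97M-V/def2-TZVP//B3LYP-D3(BJ)/def2-SVP in the gas phase on the substituted carbon at carbon path, 10.9 kcal/mol, and that on the substituted carbon at nitrogen path, 11.7 kcal/mol, are about the same. Set as a single gap, the barrier in electronic energy above the separated molecules at ωB97M-V/def2-TZVP//B3LYP-D3(BJ)/def2-SVP in the gas phase of the substituted carbon at nitrogen path and that of the substituted carbon at carbon path lie 0.8 kcal/mol apart, which counts as about the same. On the question of a verdict, the substituted carbon at carbon path and the substituted carbon at nitrogen path lie too close to name a winner.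

What of the two rings at the end of each path? For these products, the reaction energy in electronic energy between the separate, relaxed molecules of the two sides at ωB97M-V/def2-TZVP//B3LYP-D3(BJ)/def2-SVP in the gas phase on the substituted carbon at carbon path, -62.0 kcal/mol, and that on the substituted carbon at nitrogen path, -61.6 kcal/mol, are about the same.

Do the transition states differ in how much bonding has been done overall? Setting the pairs of new bonds side by side, the mean share of their change in bond order that the two forming bonds have made at the transition state of the substituted carbon at carbon path, 26%, and that at the transition state of the substituted carbon at nitrogen path, 24%, are about the same.

Do the two new bonds of each path keep pace with each other? The computed measure for this is the synchronicity, and the synchronicity at the transition state of the substituted carbon at nitrogen path, 0.84, is smaller than that at the transition state of the substituted carbon at carbon path, 0.94. Bond by bond, at the transition state of the substituted carbon at carbon path, C2-C1 and N8-C5 are about equally far along.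

Where on the way from the separated molecules to the rings do the saddle points stand? In the optimised structures, the transition state is early in both paths.

How do the two barriers stand at the level of the geometries themselves? There, the barrier in electronic energy above the separated molecules at B3LYP-D3(BJ)/def2-SVP in the gas phase on the substituted carbon at carbon path, 7.0 kcal/mol, is lower than that on the substituted carbon at nitrogen path, 8.9 kcal/mol.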